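In `FC(c1n[nH][c:2](c1Cc1ccc(cc1)OC)[O-:1])(F)F.[CH3:3][Br:5]>>O(C)c1ccc(Cc2c(n[nH][c:2]2[O:1][CH3:3])C(F)(F)F)cc1.[Br-:5]`, O1 carries the formal negative charge and is bonded to C2, and C3 is a methyl carbon bearing Br5. The substrate holds a five-membered ring with two adjacent nitrogens, one of which bears hydrogen. C2 is bonded to that nitrogen and to a ring carbon carrying a methylene link to a methoxyphenyl group, and the trifluoromethyl group sits on the neighbouring ring carbon. As drawn, O1-C3 forms and C3-Br5 breaks, and the negative charge stands on bromide in the products. In kind, the step is a displacement of halide from an alkyl halide by an aryloxide. How high is the barrier of this step, in which kind of energy, and from which zero? For a first value, the measure is gas-phase electronic energy, from the isolated molecules, except where stated. A neural network potential named OrbMol v2 yielded energies and geometries. The calculation places the saddle point at a 5.3 kcal/mol barrier in electronic energy above the separate molecules. What does the kind of energy do to this value? The treatment of low modes after Grimme gives each vibration an entropy between that of a harmonic oscillator and that of a free rotor, the nearer to the rotor the softer the vibration, while zero-point energy and enthalpy stay harmonic. In free energy (298 K and 1 atm, low modes treated after Grimme), the barrier counted from the isolated molecules is 11.9 kcal/mol higher than in electronic energy. The step then has a 17.2 kcal/mol barrier in free energy above the isolated molecules. From where is the barrier counted? Two partners offer two zeros: the isolated molecules, or the two held together as one unit. From the complex of both partners the electronic barrier is 8.7 kcal/mol higher than from the separate molecules. This step has a 14.0 kcal/mol barrier in electronic energy above the two partners' complex. The same saddle point in the other kind of energy has a 15.6 kcal/mol barrier in free energy above the complex of the two partners. The barrier comes from a single initial conformer. The potential approximates ωB97M-V in def2-TZVPD.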